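`C1CCC([C:5](/[CH:9]=[CH:6]\[CH:4]=[CH2:3])=[CH2:7])C1`

Look first at what stays the same in both reactions. The reacting chain is identical: a methylene end, C3, is double-bonded to C4; C6 and C9 share the middle double bond; and C5 is double-bonded to a second methylene end, C7. Here is the cyclopentyl member as drawn: `C1CCC([C:5](/[CH:9]=[CH:6]\[CH:4]=[CH2:3])=[CH2:7])C1>>C1CCC([C:5]2=[CH:9][CH:6]=[CH:4][CH2:3][CH2:7]2)C1`. And here is the hydroxymethyl member: `OC[C:5](/[CH:9]=[CH:6]\[CH:4]=[CH2:3])=[CH2:7]>>OC[C:5]1=[CH:9][CH:6]=[CH:4][CH2:3][CH2:7]1`.

What do you read off these drawings? C3-C7 is the one new bond, and it joins the two ends of the chain. Count the new ring in the product: six carbon atoms. Walk around that ring and you see the double bonds shift: C3-C4 drops to a single bond, C4-C6 rises to a double bond, C6-C9 drops to a single bond, C9-C5 rises to a double bond, and C5-C7 drops to a single bond.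

What differs, then? One group, and it sits on C5: a cyclopentyl ring in one member, a hydroxymethyl group in the other. Where is that relative to the action? C5 takes on no new neighbour, but it is bonded directly to C7, an atom that gains a bond. You now have two open questions. Does swapping the group touch the barrier? And does it touch the transition state?

Before any energy, one convention: unless something else is named, barriers are counted from the reactant at its lowest located minimum and given in electronic energy, in the gas phase, at ωB97M-V/def2-TZVP//B3LYP-D3(BJ)/def2-SVP. As for the barrier, from the hydroxymethyl member to the cyclopentyl member the barrier in electronic energy above the reactant at its lowest located minimum at ωB97M-V/def2-TZVP//B3LYP-D3(BJ)/def2-SVP in the gas phase goes up by 1.1 kcal/mol, from 27.8 kcal/mol to 28.9 kcal/mol.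

Now go to each transition state. C7 is the neighbour of the group-bearing carbon. The bond to ask about is the one that forms, C3-C7. How long is it in each optimised structure? Here, C3-C7 at the transition state of the hydroxymethyl member, 2.28 Å, and that bond at the transition state of the cyclopentyl member, 2.28 Å, are about the same.

How far along the path does each saddle point stand? Note that the bond orders are of Wiberg's kind, in the IAO basis, at B3LYP-D3(BJ)/def2-SVP, and the transition state is central in both members.

Where does the step end? Each product carries the new ring, with the group still on C5. For the two ends of the path, the reaction energy in electronic energy between the reactant and the product, each at its lowest located minimum at ωB97M-V/def2-TZVP//B3LYP-D3(BJ)/def2-SVP in the gas phase for the hydroxymethyl member, -23.1 kcal/mol, and that for the cyclopentyl member, -22.5 kcal/mol, are about the same.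

Now set this pair of barriers beside the pair you have seen: the barrier in electronic energy above the reactant at its lowest located minimum at B3LYP-D3(BJ)/def2-SVP in the gas phase for the hydroxymethyl member, 26.0 kcal/mol, and that for the cyclopentyl member, 25.4 kcal/mol, are about the same.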